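You asked: when someone quotes the barrier for this boron reagent meeting an aldehyde, which number do they mean?

Let us begin with the drawing: `C1CO[B:1]([CH2:4][C:5]#[CH:2])O1.CC[CH:9]=[O:8]>>CC[C@H:9]([CH:2]=[C:5]=[CH2:4])[O:8][B:1]1OCCO1`. B1 sits in a five-membered ring, flanked by two oxygen atoms, and it also carries C4, a methylene carbon. C4 is joined to C5, and C5 is triple-bonded to C2, a terminal carbon that bears a hydrogen. On the other partner, C9 is the carbonyl carbon, double-bonded to O8 and carrying an ethyl group and a hydrogen.

The step drawn here, read from left to right, is a propargylboration of an aldehyde, in which the far end of the triple bond takes the carbonyl carbon over a ring of six.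

Reading across the arrow, C2-C9 and B1-O8 are new bonds, and C4-B1 breaks. C5-C4 rises to a double bond, C2-C5 drops to a double bond, and O8-C9 drops to a single bond.

Two things are open. How high is the saddle point of this step? And how does that figure change from one kind of energy to the next?

We need a convention for the numbers: energies are given in electronic energy at ωB97M-V/def2-TZVP//B3LYP-D3(BJ)/def2-SVP in the gas phase and a barrier is counted from the separated molecules, unless something else is named. On this footing, the calculation finds a barrier of 5.0 kcal/mol at ωB97M-V/def2-TZVP//B3LYP-D3(BJ)/def2-SVP in the gas phase, in electronic energy, above the separated molecules.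

Now let us walk through the other kinds of energy for this same saddle point. Zero-point energy is the vibrational energy that a molecule keeps even at absolute zero. With this term in place, the step has a barrier of 6.7 kcal/mol at ωB97M-V/def2-TZVP//B3LYP-D3(BJ)/def2-SVP in the gas phase, in electronic energy with zero-point energy, above the separated molecules.

Enthalpy comes next, with a barrier of 5.4 kcal/mol at ωB97M-V/def2-TZVP//B3LYP-D3(BJ)/def2-SVP in the gas phase, in enthalpy, above the separated molecules. The barrier, counted from the separated molecules, moves by 0.4 kcal/mol when enthalpy takes the place of electronic energy at B3LYP-D3(BJ)/def2-SVP in the gas phase: the two values count as about the same.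

Free energy is the following kind, and the computed value is a barrier of 22.2 kcal/mol at ωB97M-V/def2-TZVP//B3LYP-D3(BJ)/def2-SVP in the gas phase, in free energy (harmonic, 1 atm), above the separated molecules. The barrier, counted from the separated molecules, rises by 17.2 kcal/mol when free energy (harmonic, 1 atm) takes the place of electronic energy at B3LYP-D3(BJ)/def2-SVP in the gas phase.

The treatment of low modes is the next choice, and it gives a barrier of 21.4 kcal/mol at ωB97M-V/def2-TZVP//B3LYP-D3(BJ)/def2-SVP in the gas phase, in free energy (low modes after Grimme, 1 atm), above the separated molecules.

The standard state is the remaining choice. The harmonic treatment then comes to a barrier of 20.3 kcal/mol at ωB97M-V/def2-TZVP//B3LYP-D3(BJ)/def2-SVP in the gas phase, in free energy (harmonic, 1 M), above the separated molecules. The low-mode treatment comes to a barrier of 19.5 kcal/mol at ωB97M-V/def2-TZVP//B3LYP-D3(BJ)/def2-SVP in the gas phase, in free energy (low modes after Grimme, 1 M), above the separated molecules.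

Where does the step lead? The path has a reaction energy of -33.7 kcal/mol at ωB97M-V/def2-TZVP//B3LYP-D3(BJ)/def2-SVP in the gas phase, in electronic energy, between the minima at the two ends of the path. It also shows a reaction energy of -35.1 kcal/mol at B3LYP-D3(BJ)/def2-SVP in the gas phase, in electronic energy, between the minima at the two ends of the path.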